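`O=[C:7]1[CH2:1][CH:4](c2ccc(Br)cc2)[CH2:9]1>>O=[C:7]=[CH2:1].Brc1ccc([CH:4]=[CH2:9])cc1`

`O=[C:7]1[CH2:1][CH:4](Br)[CH2:9]1>>O=[C:7]=[CH2:1].Br[CH:4]=[CH2:9]`

The two reactions shown share their class: either one, taken from left to right as drawn, is a [2+2] cycloreversion of a cyclobutanone to a ketene and an alkene.

One group is exchanged between the two drawings: the 4-bromophenyl member has a 4-bromophenyl ring on C4, and the bromo member has a bromine atom there. The left-hand side of each reaction is one molecule, a cyclobutanone with a four-membered ring. Its ring atoms are the carbonyl carbon C7, then C1, C4 and C9, with C9 bonded back to C7. The right-hand side of each reaction is two separate molecules. One is the ketene, the same in both members, made of C7, its oxygen and C1. The other is the alkene built on C4 and C9. Two ring bonds are gone on that side, C1-C4 and C9-C7. C1-C7 rises to a double bond, and C4-C9 rises to a double bond. The changed group sits directly on C4, an atom whose bonds change, on both sides of each reaction: on a ring carbon of the cyclobutanone at the left, on an alkene carbon at the right. In the 4-bromophenyl member the bromine stands further off, para to the ring carbon bonded to C4.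

One definition serves both members: right-hand side less left-hand side, taken between the separate, relaxed molecules of the two sides; the level B3LYP-D3(BJ)/def2-SVP and the gas phase are common to the four reaction energies; two reaction energies within 1.0 kcal/mol of each other are too close to call; otherwise the more negative one is named as the lower; reactants and products keep the structures optimised at B3LYP-D3(BJ)/def2-SVP, where their harmonic frequencies are computed as well; the conditions behind a free energy are an ideal gas at 1 atm for each molecule, and 298.15 K; two product molecules have more free motion than the one reactant had, and only the free energy counts that gain of entropy.

In electronic energy the 4-bromophenyl member shows a reaction energy of 23.6 kcal/mol, the bromo member one of 27.7 kcal/mol, so that the 4-bromophenyl member lies 4.1 kcal/mol lower.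

In free energy the reaction energy of the 4-bromophenyl member is 7.5 kcal/mol and that of the bromo member 11.5 kcal/mol; the two differ by 4.0 kcal/mol, with the 4-bromophenyl member the lower.

Run the bromo member's reaction forwards and the 4-bromophenyl member's backwards, on paper: the energy of that exchange is the bromo member's reaction energy less the 4-bromophenyl member's.

The shifts from electronic energy to free energy are -16.1 kcal/mol (the 4-bromophenyl member) and -16.2 kcal/mol (the bromo member); with its sign, the difference is +4.1 kcal/mol before and +4.0 kcal/mol after the change, 0.1 kcal/mol apart.

For this class the count runs over 49 pairs, which draw on 48 reactions: 0.4 kcal/mol is the median size of a difference's change, 16.2 kcal/mol that of a reaction energy's shift; in eight pairs out of ten the change is 0.7 kcal/mol or less; 38 pairs can be ranked in electronic energy, and in free energy the ranking is unchanged in 38, reversed in none and lost, as too close, in none; this pair is one of the pairs counted for the class.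

Given a further pair from this class, carry the difference in electronic energy over unchanged; eight times out of ten the difference in free energy lies within 0.7 kcal/mol of that; in 38 of the 38 ranked pairs the lower member stays the same; a difference changes by 0.4 kcal/mol in the median, a reaction energy on its own shifts by 16.2 kcal/mol: at least twice as much; the 0.7 kcal/mol reflects how the differences scatter, not how accurate the harmonic treatment is.

This pair's own difference changes by 0.1 kcal/mol between the two settings, within the rule's 0.7 kcal/mol; and the 4-bromophenyl member keeps the lower reaction energy from electronic energy to free energy.

How often such an estimate holds was counted on some computed cases of the class; for further cases it may hold less often.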